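The question: how high is the barrier of the step `COC(=O)C[N+:4](=[CH2:9])[O-:2].Brc1ccc([C:6]#[CH:3])cc1>>COC(=O)C[N:4]1[CH2:9][C:6](c2ccc(Br)cc2)=[CH:3][O:2]1`, how long are its two forming bonds at the transition state, and where on the path does that transition state sit? The forecaster could see the structures, the bonds that change, the level and the medium, and it could see no number of the calculation.

As drawn, from left to right, this step is a 1,3-dipolar cycloaddition of a nitrone to an alkyne.

Partner A is `[CH2:9]=[N+:4]([O-:2])CC(=O)OC`, which bears O2, N4 and C9, and partner B is `[CH:3]#[C:6]c1ccc(Br)cc1`, which bears C3 and C6. In partner A, N4 carries the formal positive charge and O2 the formal negative charge, C9 is the methylene end of the double bond to N4, and the ester group hangs on a carbon bonded to N4. In partner B, C6 bears the bromophenyl group and C3 is the terminal carbon of the triple bond. Two new bonds form, C9-C6 and O2-C3, and a ring of five atoms closes, with N4, C9, C6, C3 and O2 in it. C9-N4 drops to a single bond, and C6-C3 drops from a triple to a double bond.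

The forecaster reasoned that partner A would be compact, with a small methylene end at C9. It expected the pairing of C9 with the aryl-bearing C6 and of O2 with the terminal C3 to be the less comfortable of the two possible pairings. The forecaster concluded that the barrier would be somewhat above that of the other pairing. It expected C9-C6 to be the longer partial bond, since forming a bond at the aryl-bearing C6 should cost more, and O2-C3 at the terminal carbon should be more advanced. The transition state should be central, given an alkyne partner and a ring closure expected to be thermoneutral to exergonic.

Now the calculation, beginning with the geometry. The optimised saddle point has C9-C6 measuring 2.27 Å at the transition state. The forecast of 2.32 Å for C9-C6 turned out 0.05 Å too long, which counts as a hit. At the other end of the forming ring stands O2-C3 measuring 2.04 Å. The forecast of 2.08 Å for O2-C3 turned out 0.04 Å too long, which counts as a hit. The closed ring has C9-C6 measuring 1.52 Å at the product end of the path and O2-C3 measuring 1.36 Å.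

How far have the bonds come? The bond orders are of Wiberg's kind, in the IAO basis and the charges are IAO charges, at B3LYP-D3(BJ)/def2-SVP. The bond order of C9-C6 at the transition state, 0.30, and that of O2-C3, 0.35, are about the same. Among the bonds the partners bring along, the transition state shows a bond order of 1.41 for C9-N4 at the transition state, a bond order of 2.44 for C6-C3 and a bond order of 1.22 for N4-O2. C9-C6 has covered 30% of the way to its product bond order, and O2-C3 has covered 31% of the way to its product bond order. O2-C3 and C9-C6 are about equally far along at the transition state, with a synchronicity of 0.99 at the transition state. As for the place of this saddle point on the path, the blind forecast that the transition state would be central does not hold: this is an early transition state.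

Charge moves between the two molecules as well. Here partner A has given up 0.07 e of charge at the transition state, and partner B has taken up 0.07 e of charge at the transition state.

The energies remain. What follows is free energy (low modes after Grimme, 1 M) at ωB97M-V/def2-TZVP on geometries from B3LYP-D3(BJ)/def2-SVP in the gas phase, with each barrier counted from the complex of the two partners, wherever nothing else is named. On the orbitals of the separate partners, the gap from the HOMO of partner B to the LUMO of partner A at B3LYP-D3(BJ)/def2-SVP, 5.6 eV, is larger than the gap from the HOMO of partner A to the LUMO of partner B at B3LYP-D3(BJ)/def2-SVP, 4.9 eV. The next question is what it costs to bend the two partners into their shapes at the saddle point. The electronic distortion energy of partner B at B3LYP-D3(BJ)/def2-SVP in the gas phase, 10.5 kcal/mol, is smaller than that of partner A, 13.0 kcal/mol. The ring closure as a whole carries a -41.3 kcal/mol reaction energy at ωB97M-V/def2-TZVP//B3LYP-D3(BJ)/def2-SVP in the gas phase, in free energy (low modes after Grimme, 1 M), between the minima at the two ends of the path.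

The barrier itself comes last. One set of structures, the saddle point and the minima on both sides as optimised at B3LYP-D3(BJ)/def2-SVP, gives a barrier in free energy (low modes after Grimme, 1 M) above the complex of the two partners in the gas phase of 16.8 kcal/mol at B3LYP-D3(BJ)/def2-SVP, 16.1 kcal/mol at B3LYP-D3(BJ)/6-31G(d), 14.9 kcal/mol at PBE0-D3(BJ)/def2-SVP, 18.7 kcal/mol at ωB97X-D/def2-SVP and 19.4 kcal/mol at ωB97M-V/def2-TZVP. The blind forecast of 23.5 kcal/mol for the barrier in free energy (low modes after Grimme, 1 M) above the complex of the two partners at ωB97M-V/def2-TZVP//B3LYP-D3(BJ)/def2-SVP in the gas phase turned out 4.1 kcal/mol too high.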